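`C/[CH:3]=[CH:4]\[CH2:6][O:7]/[CH:1]=[CH:5]/C(F)(F)F`

The ring of atoms in which the bonds change holds six atoms at the saddle point, a boat made up of C3, C4, C6, O7, C1 and C5, in the reaction `C/[CH:3]=[CH:4]\[CH2:6][O:7]/[CH:1]=[CH:5]/C(F)(F)F>>C[C@@H:3]([CH:4]=[CH2:6])[C@@H:5](C(F)(F)F)[CH:1]=[O:7]`. The reactant is an allyl vinyl ether, and O7 is its hinge. On one side of O7 stands the methylene carbon C6, joined to C4, and C4 is double-bonded to C3, which bears the methyl group. As drawn, the methyl group and C6 lie on the same side of that double bond. On the other side of O7 stands C1, double-bonded to C5, and C5 bears the trifluoromethyl group; this group and O7 lie on opposite sides of their double bond. Read along the chain, the atoms run C3, C4, C6, O7, C1, C5, and its two ends are alkene carbons. The product tells which bonds change. C3 and C5 are joined there: C5-C3 forms. O7 has lost C6: O7-C6 breaks. O7 is left on C1 alone, so C1-O7 rises to a double bond, the carbonyl of an aldehyde, and C5-C1 drops to a single bond. At the other end of the chain C6-C4 rises to a double bond and C4-C3 drops to a single bond. One bond forms, one breaks, and each of the two double bonds of the reactant ends up one position along the chain. The product is open-chained: C3 bears the methyl group and the vinyl unit of C4 and C6, and C5 bears the trifluoromethyl group and the aldehyde carbon C1. Both C3 and C5 are stereocentres as drawn, and the new bond joins them.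

Each number in a solvent rests on single points at the gas-phase geometries, in electronic energy at B3LYP-D3(BJ)/def2-SVP, and is set against the gas phase; the barrier is counted from the minimum at the reactant end of the path; up to 0.5 kcal/mol counts as about the same. For the passage from the ether to the aldehyde, the calculation finds a barrier of 31.1 kcal/mol in the gas phase. With the conductor-like model, acetonitrile lowers the barrier by 1.3 kcal/mol; toluene lowers it by 0.7 kcal/mol. With SMD, acetonitrile lowers the barrier by 0.8 kcal/mol; toluene lowers it by 0.3 kcal/mol: the second counts as about the same as in the gas phase. Which of the two continuum models is used, the conductor-like one or SMD, moves the barrier by no more than 0.5 kcal/mol for either solvent. By charge is meant the IAO charge. The labelled atoms are C1, C3, C4, C5, C6 and O7, the atoms of the chain from C3 to C5 as drawn in the reactant; at them C5-C3 forms, O7-C6 breaks, C1-O7 and C6-C4 rise to double bonds, and C5-C1 and C4-C3 drop to single bonds. At the transition state the labelled atoms bear 0.14 e more charge, signs aside, than at the reactant end of the path. Take 100 steps computed alike whose labelled atoms bear over 0.10 e more charge, signs aside, at the transition state: acetonitrile in the conductor-like model lowers the barrier in 64 of them, leaves it about the same in 21 and raises it in 15; this step is among the 64 with the lower barrier; in SMD acetonitrile lowers this step's barrier.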